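The forecaster saw only the two drawn molecules, the list of bonds that change, the method and the medium; no energy, no length and no bond order from the calculation was available to it. The drawn reaction is `F/[CH:2]=[CH:9]/[CH:3]=[CH2:5].O=C1C=CC(=O)[CH:8]=[C:4]1Cl>>O=C1C=CC(=O)[C@@H:8]2[CH2:5][CH:3]=[CH:9][C@H:2](F)[C@:4]12Cl`. In the naming used below, partner A is `[CH2:5]=[CH:3]/[CH:9]=[CH:2]/F`, which bears C2, C3, C5 and C9, and partner B is `O=C1C=CC(=O)[C:4](Cl)=[CH:8]1`, which bears C4 and C8. As drawn, C2 carries the fluorine and C5 is a methylene end, while C4 carries the chlorine and C8 carries a hydrogen. Two bonds form, C5-C8 and C2-C4, and the reacting atoms make up a ring of six atoms at the transition state, which has the endo shape.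

The forecaster reasoned that fluorine at C2 pushes the density of the four-carbon chain toward C5. It reasoned that chlorine at C4 pushes the accepting orbital of the ring toward C8. From this the C5-C8 contact was expected to be the shorter of the two at the saddle point. The C2-C4 contact joins two substituted carbons, and the forecaster thought that it would remain considerably longer. For the barrier, the forecaster argued that the chlorine should make the ring partner a stronger acceptor. It also expected the pairing of two substituted carbons to add some cost. With one bond advanced and the other beginning, the forecaster judged that the transition state would be central.

The geometry comes before any energy. In the optimised saddle point the methylene end stands at a C5-C8 distance of 1.99 Å at the transition state, and the forecast of 2.08 Å for C5-C8 is 0.09 Å longer than the calculated value and counts as a hit. The contact between the two halogen-bearing carbons appears as a C2-C4 distance of 2.56 Å. The forecast of 2.50 Å for C2-C4 is 0.06 Å shorter than the calculated value and counts as a hit. The motion across the saddle point belongs to a single imaginary frequency of 496i cm-1, and of the stretching of the two forming bonds in the imaginary mode, C5-C8 makes up 88%.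

How far the bonding has changed at this geometry needs a definition: charges are IAO charges and bond orders are Wiberg bond orders in the IAO basis, at B3LYP-D3(BJ)/def2-SVP. On that scale C5-C8 has covered 48% of the way to its product bond order at the transition state, whereas C2-C4 has covered 20% of the way to its product bond order. The average is also available: the two forming bonds have made 34% of their change in bond order on average. As for the position of the saddle point along the path, the blind forecast that the transition state would be central does not hold: this is an early transition state.

The height of the saddle point remains, and a convention comes with it: energies are given in electronic energy at ωB97M-V/def2-TZVP//B3LYP-D3(BJ)/def2-SVP in the gas phase, unless something else is named, and a barrier is counted from the separated molecules. At the geometry level itself, the 19.3 kcal/mol of electronic energy to distort partner A, the 11.5 kcal/mol of electronic energy to distort partner B and the electronic interaction energy of -23.7 kcal/mol between them add up to the barrier of 7.1 kcal/mol in electronic energy above the separated molecules at B3LYP-D3(BJ)/def2-SVP in the gas phase. The product side lies at a reaction energy in electronic energy between the separate, relaxed molecules of the two sides at ωB97M-V/def2-TZVP//B3LYP-D3(BJ)/def2-SVP in the gas phase that comes to -44.1 kcal/mol. With the refined energies the calculation arrives at a 14.4 kcal/mol barrier in electronic energy above the separated molecules at ωB97M-V/def2-TZVP//B3LYP-D3(BJ)/def2-SVP in the gas phase. Against that value, the blind forecast of 17.0 kcal/mol for the barrier in electronic energy above the separated molecules at ωB97M-V/def2-TZVP//B3LYP-D3(BJ)/def2-SVP in the gas phase lies 2.6 kcal/mol over the calculated value.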